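Bonds to make and break, atom labels as drawn: `N#Cc1ccc([C:4]#[N+:6][CH2-:8])cc1.CN(C)C(=O)[C:2]#[N:5]>>CN(C)C(=O)[C:2]1=[N:5][CH2:8][N:6]=[C:4]1c1ccc(C#N)cc1`. The step drawn here, read from left to right, is a 1,3-dipolar cycloaddition of a nitrile ylide to a cyano group.

Made: C4-C2 and C8-N5, two new bonds. Broken: none outright, and C2-N5 stands as a triple bond on the left and a double bond on the right. The left side holds two molecules. The first, `N#Cc1ccc([C:4]#[N+:6][CH2-:8])cc1`, is the nitrile ylide: C4 is triple-bonded to N6, N6 carries the formal plus charge, and C8, a methylene end, carries the formal minus charge. On the right that link between C4 and N6 is drawn double. C4 also bears a benzene ring, and that ring has a cyano group para to C4. The second, `CN(C)C(=O)[C:2]#[N:5]`, is the cyano partner: C2 and N5 are the carbon and nitrogen of its cyano group, and C2 bears the carbonyl carbon of a dimethylamide group. The right side is one molecule, `CN(C)C(=O)[C:2]1=[N:5][CH2:8][N:6]=[C:4]1c1ccc(C#N)cc1`, and it carries no formal charges. It contains a new five-membered ring of three carbons and two nitrogens. The new C4-C2 bond joins the carbon bearing the benzene ring to the carbon bearing the amide carbonyl. The new C8-N5 bond joins the methylene carbon to a nitrogen with no substituent beyond the ring.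

Both reaction energies are differences between the separate, relaxed molecules of the two sides, product side less reactant side; in this class two molecules become one; everything here is at B3LYP-D3(BJ)/def2-SVP in the gas phase, the geometries and harmonic frequencies too. The correction of this step is +5.2 kcal/mol: its reaction energy is -64.7 kcal/mol in electronic energy and -59.5 kcal/mol with zero-point energy. Joining two molecules into one turns part of their free motion into vibrations; each vibration holds zero-point energy even at absolute zero, and the product side carries more of that energy: the surplus is the correction. For the 30,156 computed steps of whatever class in which two molecules become one, the largest with 28 non-hydrogen atoms, +4.5 kcal/mol is the median correction, and from +3.4 kcal/mol to +5.6 kcal/mol lie four in five; so the rule by the count of molecules reads, for a step of no known class: its electronic reaction energy plus 4.5 kcal/mol, with 1.1 kcal/mol as the margin. That margin comes from the classes counted, most of them cycloadditions, and holds less often outside them. Narrowed to this class (54 counted steps) the median correction is +5.3 kcal/mol and four in five fall between +5.0 kcal/mol and +5.9 kcal/mol; this step's own correction lies inside that range. The class's own rule puts the reaction energy with zero-point energy of a further step of the class at its electronic reaction energy plus 5.3 kcal/mol, margin 0.6 kcal/mol, and at least four in five of the counted corrections lie that near the median; what the margin covers is the correction's spread, not the error of a reaction energy. This step by the count of molecules: -60.2 kcal/mol, against -59.5 kcal/mol from the calculation, a gap of 0.7 kcal/mol, inside the count's margin of 1.1 kcal/mol. The class's rule, worked likewise: -64.7 kcal/mol plus 5.3 kcal/mol gives -59.4 kcal/mol, and that lies 0.1 kcal/mol from the computed -59.5 kcal/mol, inside the class's margin of 0.6 kcal/mol; the nearer estimate is the class's.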